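A: How high is the barrier here?

B: Take the drawing first. `c1c(C)c(c(C)cc1)NC(Nc1c[cH:4][c:3](c(F)c1)[N:1]1[CH2:9][CH2:6][CH:8]([CH2:7][CH2:5]1)[C@H:2](c1ccccc1)C(=O)NCC)=O`

A: No bond forms or breaks, and start and end are drawn alike. The saturated ring C6-C9-N1-C5-C7-C8 holds nitrogen N1, flanked by C5 and C9, while C6 and C7 flank C8. On C8 sits C2, a carbon bearing a phenyl ring and an ethyl amide. N1 bonds to aryl carbon C3. That aromatic ring has fluorine on the atom beside C3, a hydrogen on C4 at the other side, and opposite C3 a urea ending in a phenyl ring with methyl groups at both positions beside the nitrogen. What moves?

B: The motion is a piperidine ring moving out of its chair.

A: Where do the energies and shapes come from?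

B: Behind the coordinates and energies stands the neural network potential OrbMol v2.

A: The drawing leaves the ring's shape open. Where does C2 stand, and which forms bound this step?

B: C2 on C8 is equatorial in the starting chair. The ring sets out as a chair and ends as a twist-boat.

A: What happens at N1, with its aryl ring attached?

B: The total of the bond angles around N1 goes from about 345° in the chair to 349° in the transition state and to about 345° in the twist-boat. At the transition state the departure from flat about N1-C3 comes to about 50°.

A: What stands behind that model?

B: The potential mimics ωB97M-V/def2-TZVPD.

A: Now the barrier, then?

B: The measure is gas-phase electronic energy, from the starting form. The ring makes a climb of 11.4 kcal/mol to the saddle point. One starting conformer lies behind the barrier.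

A: Where does the step finish?

B: The step ends 6.0 kcal/mol above its start. The twist-boat then faces 5.4 kcal/mol for the reverse step.

A: And what about the other chair?

B: The step ends before the opposite chair, which was not calculated.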